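Notes to self, one step to keep: `C[C@H]1C/C([C@H:3]2[C@:6](C)([O:7][C:9](C)=[O:4])/C(=C/CC(C)C)O[C@H]2C1)=N\OC(Nc1ccccc1)=O>>[O:7]=[C:9]([OH:4])C.c1ccc(NC(=O)O/N=C2\C[C@H](C)C[C@@H]3O/C(=C\CC(C)C)[C:6](=[C:3]32)C)cc1`

First thought on seeing the structures: the forecaster reasoned that the carbonyl oxygen O4 should pull H3 off C3 while O7-C6 breaks, and that a double bond should then join C3 and C6.

The reaction is a loss of acetic acid from an acetate.

Reading the drawing myself: O7 is bonded to C6, which also carries a methyl group and belongs to the five-membered ring. H3 is bonded to C3, the neighbour of C6 at the ring fusion. Two bonds break, O7-C6 and C3-H3, and one forms, O4-H3. In the products C9-O7 rises to a double bond, C9-O4 becomes single and C6-C3 turns into a double bond.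

The forecaster argued that C6 could carry positive charge as a tertiary allylic centre. It reasoned that the neighbouring enol ether double bond would delocalise that charge to some degree. It thought H3 would be relatively acidic next to the oxime carbamate carbon. It expected the new alkene to be conjugated with both neighbouring double bonds, and it judged that all of this should lower the barrier. It thought the new double bond at the ring fusion would add a cost in the bicycle. It also reasoned that an ion-pair-like structure in the gas phase would be expensive.

The forecaster pictured a strongly asynchronous transition state, with carbon-oxygen cleavage ahead of proton transfer. It expected O7-C6 to be greatly stretched. It reasoned that a carboxylate-like O4 would then take the acidic proton, and that the proton should sit roughly central between C3 and O4.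

Both geometries and energies come from OrbMol v2 (a neural network potential). The potential stands in for ωB97M-V with def2-TZVPD. A small network trained on related steps at the potential's target DFT level corrected the electronic energies.

Energies are gas-phase electronic energy, measured from the minimum on the reactant side.

For this step the calculation yields a barrier of 38.5 kcal/mol, and the blind guess of 34.0 kcal/mol for the barrier turned out 4.5 kcal/mol too low. Beside it stands a -1.8 kcal/mol reaction energy between the path's two minima, the products lying together as one complex. The path started from one initial conformer.

Next, the geometry. In the reactant the two bonds that break appear as O7-C6 at 1.44 Å at the reactant end of the path and C3-H3 at 1.09 Å in the path's first minimum. The acetic acid product has O4-H3 of length 0.98 Å at the path's end.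

GFN2-xTB supplied the bond orders, of Wiberg's kind.

The three bonds drawn as forming or breaking show O4-H3 with a bond order of 0.40 in the transition state, O7-C6 with a bond order of 0.41 and C3-H3 with a bond order of 0.42. By these bond orders, the transition state is less asynchronous than the forecaster pictured. The acetate carbon has C9-O4 with a bond order of 1.42 and C9-O7 with a bond order of 1.46. Between the ring carbons stands C6-C3 with a bond order of 1.16.

Back to distances: the carbon-oxygen bond on C6 shows O7-C6 at 1.88 Å at the saddle. The forecast of 2.30 Å for O7-C6 proved 0.42 Å too long. The moving hydrogen has a C3-H3 separation of 1.36 Å in the transition structure on the carbon side and O4-H3 at 1.24 Å at the saddle point on the oxygen side. For this oxygen distance, the forecast of 1.32 Å for O4-H3 came out 0.08 Å too long. The electronic energies include no zero-point energy, while a hydrogen moves in this step. The drawing leaves out a hydrogen bond from the former H3 to an imine nitrogen, present at the end.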